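Two molecules stand on the left of the drawing and one on the right: `[cH:11]1[cH:6][n:1][n:5][cH:4][n:7]1.COC[C:3](C(=O)OC)=[CH2:2]>>COC[C@:3]1(C(=O)OC)[C@@H:4]2[N:5]=[N:1][C@@H:6]([CH:11]=[N:7]2)[CH2:2]1`. As drawn, from left to right, this step is a Diels-Alder reaction of an azine with an alkene or allene.

On the alkene `[CH2:2]=[C:3](COC)C(=O)OC`, C3 carries a methyl ester group and a methoxymethyl group, and C2 is a methylene end with two hydrogens. The azine `[cH:11]1[cH:6][n:1][n:5][cH:4][n:7]1` is a six-membered ring of three carbons and three nitrogens, in which N1 and N5 are directly bonded. Its reacting atoms are C4 and C6, which stand opposite each other across the ring, and each bears one hydrogen. The product `COC[C@@:3]1(C(=O)OC)[CH2:2][C@@H:6]2[CH:11]=[N:7][C@H:4]1[N:5]=[N:1]2` is a single bicyclic molecule. Two bonds are new on this side: C6-C2 joins one ring carbon to the methylene end, and C4-C3 joins the other ring carbon to the alkene carbon that carries both groups. No bond breaks outright in the drawing, and the remaining changes are changes of bond order. C2-C3 drops to a single bond. In the former ring, C6-N1, N5-C4, C11-C6 and C4-N7 each drop to a single bond. N1-N5 and C11-N7 each rise to a double bond. C4 and C6 become bridgeheads, linked by three two-atom bridges: N5 and N1, N7 and C11, C3 and C2. C3 becomes a quaternary carbon, and the product is drawn with stereocentres at C3, C4 and C6.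

Geometries, harmonic frequencies and energies are all computed at B3LYP-D3(BJ)/def2-SVP in the gas phase; the class is one in which two molecules become one; for both reaction energies the reactant side's energy is taken off the product side's: a difference between the separate, relaxed molecules of the two sides; each species counts as an ideal gas at 1 atm, 298.15 K. The electronic reaction energy of this step, -15.4 kcal/mol, becomes 3.0 kcal/mol in free energy: the correction amounts to +18.4 kcal/mol. By itself the entropy term is +15.5 kcal/mol: of two molecules' translation and rotation only one molecule's is left in the product; the remaining +2.9 kcal/mol of the correction comes from zero-point energy and thermal enthalpy. Taking every class together, over 22,021 computed steps in which two molecules become one, none larger than 28 non-hydrogen atoms, the corrections centre on a median of +18.1 kcal/mol, with four in five between +16.1 kcal/mol and +19.7 kcal/mol; a step of an unknown class can go by this: add 18.1 kcal/mol to its electronic reaction energy, give or take 2.0 kcal/mol. That margin comes from the classes counted, most of them cycloadditions, and does not hold for every class: many steps that join two molecules add only about 15 kcal/mol. Narrowed to this class (586 counted steps) the median correction is +18.7 kcal/mol and four in five fall between +17.4 kcal/mol and +20.2 kcal/mol; this step's own correction lies inside that range. The reaction energy in free energy of a further step of this class is estimated by its electronic reaction energy plus 18.7 kcal/mol, the margin being 1.5 kcal/mol (how far that range reaches from its median); it is the correction's spread that the margin measures: how accurate the reaction energy is at this level is another matter. For this step the coarser estimate is 2.7 kcal/mol, the computed value 3.0 kcal/mol: 0.3 kcal/mol away, inside the coarser rule's margin of 2.0 kcal/mol. The class's rule on this step: -15.4 kcal/mol plus 18.7 kcal/mol gives 3.3 kcal/mol, 0.3 kcal/mol from the computed 3.0 kcal/mol, inside the class's margin of 1.5 kcal/mol; the two estimates are equally close. On the same geometries the more reliable ωB97M-V/def2-TZVP gives this step an electronic reaction energy of -19.2 kcal/mol. In free energy that makes -0.8 kcal/mol, too near zero to call uphill or downhill.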